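`C[NH:5][C@@H:8](O)[C:1](N)=[C:4](N)N`

Which bonds have to be made and broken among N5, C4, C1 and C8 in `C[NH:5][C@@H:8](O)[C:1](N)=[C:4](N)N>>C[NH:5][C:4](N)(N)/[C:1](N)=[CH:8]\O`?

A carbon-nitrogen bond forms, a carbon-nitrogen bond breaks, a carbon-carbon single bond becomes a double bond and a carbon-carbon double bond becomes a single bond: this pattern the step shares with the other members of its class, steps that start from one molecule, all from two public data sets, all recomputed at one level. Of a structure only the changing bonds, and which of them have an atom in common, decide on membership; 9 non-hydrogen atoms is the largest member's size.

What does the starting molecule hold at these atoms? It is an open chain with no ring as drawn. C8 is a stereocentre and bears one hydrogen, a hydroxyl group, the nitrogen N5 and C1. N5 bears a methyl group and one hydrogen. C1 bears an amino group, is joined to C8 by a single bond and is joined to C4 by a double bond. C4 bears two amino groups. As the chain is drawn, two carbons, C8 and C1, lie between N5 and C4.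

Which bonds change, and how? N5-C4 forms and C8-N5 breaks. C1-C4 drops to a single bond, and C8-C1 rises to a double bond.

What shape do the reacting atoms take at the saddle point? N5, C4, C1 and C8 form a ring of four atoms there.

What is new in the product? C4 now bears three nitrogens, N5 and its two amino groups, and its fourth bond is the single bond to C1. The new double bond carries the hydroxyl group on C8 and the amino group on C1.

In this class one molecule passes through the saddle point; its barriers here are measured from the minimum at the reactant end of the path, at B3LYP-D3(BJ)/def2-SVP, gas phase, on that level's own geometries and harmonic frequencies. The zero-point energy is the vibrational energy left at absolute zero; the saddle point's share less the starting point's is added to the electronic barrier. With zero-point energy the barrier of this step reads 66.0 kcal/mol, in electronic energy 68.2 kcal/mol: they differ by the correction, -2.2 kcal/mol. 165 of this class's steps give a median correction of -1.8 kcal/mol; their middle four fifths span -2.9 kcal/mol to -1.1 kcal/mol; the step told here lies inside that range. To estimate a further step of this class, take 1.8 kcal/mol off its electronic barrier and expect to be within 1.1 kcal/mol, as for at least four in five counted steps. For this step the median correction gives 66.4 kcal/mol, the computed barrier 66.0 kcal/mol: a gap of 0.4 kcal/mol, inside the margin.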